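Note to self: same two starting molecules on both paths, same atom numbers, and the whole difference lies in which end pairs with which. The molecules are `C[N-:6][N+:5]#[C:7]C(F)(F)F` and `CCC/[CH:8]=[CH:2]\C`. In the first, N5 stands between N6 and C7. N6 carries a methyl group and the formal negative charge, N5 the formal positive charge, and C7 the trifluoromethyl group. In the second, C8 and C2 share the double bond; C8 bears the propyl chain and C2 bears a methyl group. The two alkene carbons carry different groups, so two pairings exist.

Path 1 is `C[N-:6][N+:5]#[C:7]C(F)(F)F.CCC/[CH:8]=[CH:2]\C>>CCC[C@@H:8]1[N:6](C)[N:5]=[C:7](C(F)(F)F)[C@@H:2]1C`. Here C7-C2 forms and N6-C8 forms. Reading the drawn product: the carbon with the trifluoromethyl group ends up bonded to the methyl-bearing ring carbon, and the nitrogen with its methyl group to the propyl-bearing ring carbon. Path 2 is `C[N-:6][N+:5]#[C:7]C(F)(F)F.CCC/[CH:8]=[CH:2]\C>>CCC[C@@H:8]1[C:7](C(F)(F)F)=[N:5][N:6](C)[C@@H:2]1C`. Here C7-C8 forms and N6-C2 forms, the opposite pairing. The nitrogen now sits beside the methyl-bearing carbon, and the trifluoromethyl carbon beside the propyl-bearing one. Each product is a five-membered ring of N6, N5, C7, C8 and C2. The two products are isomers: same atoms, different sequence around the ring. On both paths C2-C8 drops to a single bond, and C7-N5, drawn triple on the left, is drawn double on the right.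

What stays open? How high is the barrier on each path? Is the gap between the two worth naming? And does anything at the transition state set the two paths apart?

Begin at the transition states, where the reacting atoms form a ring of five atoms on both paths. By bond order is meant the Wiberg bond order in the IAO basis, at B3LYP-D3(BJ)/def2-SVP. How far have the new bonds come on path 1? C7-C2 has made 23% of its change in bond order at the transition state of path 1, and N6-C8 has made 19% of its change in bond order. And on path 2? C7-C8 has made 24% of its change in bond order at the transition state of path 2, and N6-C2 has made 19% of its change in bond order.

Now the heights of these two saddle points. Unless something else is named, an energy here is an electronic energy at ωB97M-V/def2-TZVP on geometries from B3LYP-D3(BJ)/def2-SVP in the gas phase and a barrier is counted from the separated molecules. Each path has its barrier from the same pair of molecules, and the barrier in electronic energy above the separated molecules at ωB97M-V/def2-TZVP//B3LYP-D3(BJ)/def2-SVP in the gas phase on path 1, 7.6 kcal/mol, and that on path 2, 7.5 kcal/mol, are about the same. Is that gap worth naming? Side by side, the barrier in electronic energy above the separated molecules at ωB97M-V/def2-TZVP//B3LYP-D3(BJ)/def2-SVP in the gas phase of path 2 and that of path 1 lie 0.1 kcal/mol apart, which counts as about the same. As for a verdict, path 2 and path 1 lie too close to name a winner.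

What about the transition states themselves, taken as a pair? The two paths are about the same in the mean share of their change in bond order that the two forming bonds have made and the synchronicity, all at the transition state. And where do they sit along the path? The transition state is early in both paths.

Next, the product end of each path, the two isomeric rings. The reaction energy in electronic energy between the separate, relaxed molecules of the two sides at ωB97M-V/def2-TZVP//B3LYP-D3(BJ)/def2-SVP in the gas phase on path 2, -74.3 kcal/mol, is higher than that on path 1, -75.6 kcal/mol.

The same two saddle points also carry a second pair of barriers, from the geometry calculation itself: the barrier in electronic energy above the separated molecules at B3LYP-D3(BJ)/def2-SVP in the gas phase on path 1, 2.4 kcal/mol, and that on path 2, 2.2 kcal/mol, are about the same.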